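`C([C@]1(C)Cc2cc(c(Cl)c(c2C1=O)Cl)O[CH2:2])C=C.[CH2:6]=[CH:9]C#N`

Two bonds decide this step, C2-C6 and C6-C9, in the reaction `C([C@]1(C)Cc2cc(c(Cl)c(c2C1=O)Cl)O[CH2:2])C=C.[CH2:6]=[CH:9]C#N>>C=CC[C@@]1(Cc2cc(c(c(Cl)c2C1=O)Cl)O[CH2:2][CH2:6][CH:9]C#N)C`. C2-C6 forms, joining the substrate to the acrylonitrile. C6-C9 falls to a single bond. Nothing breaks as drawn.

The drawing shows an addition of a carbon radical to an alkene with an acceptor group.

What stands on the reacting atoms? In the substrate, `C(C=C)[C@]1(C)Cc2cc(O[CH2:2])c(Cl)c(Cl)c2C1=O`, C2 carries the unpaired electron and is bonded to an ether oxygen, which links it to a benzene ring with two chlorine atoms. The ketone and the allyl side chain stand on the five-membered ring fused to that benzene ring, and neither is bonded to a reacting atom. In the acrylonitrile, `[CH:9](C#N)=[CH2:6]`, C6 is the methylene end of the double bond and C9 bears the cyano group. In the product, `c12cc(O[CH2:2][CH2:6][CH:9]C#N)c(c(c2C(=O)[C@@](CC=C)(C)C1)Cl)Cl`, C9 carries the unpaired electron, beside that cyano group.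

What do the two bonds look like in each picture? The reactant side has C6-C9 measuring 1.33 Å at the path's start. The saddle point has C2-C6 of length 2.31 Å at the saddle point and C6-C9 at 1.35 Å in the transition state. On the product side the calculation yields a C2-C6 length of 1.53 Å at the path's end and C6-C9 at 1.49 Å at the end of the path.

How high is the climb to that saddle point? The structures and energies rest on OrbMol v2, which is a neural network potential. For the energies, gas-phase free energy (298 K and 1 atm, low modes after Grimme) is meant, counted from the complex of the two partners. The step requires a barrier of 8.5 kcal/mol. The start is one located arrangement of the partners, in one conformer, which need not be the lowest.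

Where does the step finish? The calculation yields a reaction energy of -22.2 kcal/mol between the two end minima. The potential mimics ωB97M-V/def2-TZVPD.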